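`c1cc([C:3]2(c3ccoc3)[N:2]=[N:9][CH2:7][S:1]2)co1`

Student: Which bonds change when this five-membered ring gives off dinitrogen, and how is its reaction energy corrected?

Tutor: Start with the groups on the reacting atoms. Two furan rings sit on C3, each bound through a carbon one atom removed from its ring oxygen, and C7, joined to C3 through S1, is a plain methylene carrying two hydrogens. The step as drawn is `c1cc([C:3]2(c3ccoc3)[N:2]=[N:9][CH2:7][S:1]2)co1>>c1cc([C-:3](c2ccoc2)[S+:1]=[CH2:7])co1.[N:2]#[N:9]`. The step drawn here, read from left to right, is a loss of dinitrogen from a 2,5-dihydro-1,3,4-thiadiazole to a reactive thiocarbonyl ylide, which goes on to a thiirane in the Barton-Kellogg olefination.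

On the left stands one neutral molecule, `c1cc([C:3]2(c3ccoc3)[N:2]=[N:9][CH2:7][S:1]2)co1`. Its ring holds five atoms: C3, N2, N9, C7 and S1. Sulfur forms one bridge between C3 and C7, and the two nitrogens, joined by a double bond, form the other. On the right stand two molecules. One is dinitrogen, `[N:2]#[N:9]`, made of N2 and N9 alone. The other is the thiocarbonyl ylide, `[CH2:7]=[S+:1][C-:3](c1ccoc1)c1ccoc1`, an open chain of C7, S1 and C3 with a formal plus charge on S1 and a formal minus charge on C3.

Two bonds break: C7-N9 and N2-C3. These are the two links between the nitrogen pair and the carbons, and with both gone the ring is open and the nitrogen pair is a molecule of its own. The bond N9-N2, double in the ring, is a triple bond in dinitrogen. C7-S1 rises to a double bond. C3, a ring carbon with four bonds on the left, has three bonds to its neighbours on the right. No two atoms that are unbonded on the left are bonded on the right.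

Each reaction energy is the difference between the separate, relaxed molecules of the two sides: what the product side has, less what the reactant side has; everything here is at B3LYP-D3(BJ)/def2-SVP in the gas phase, the geometries and harmonic frequencies too; throughout this class one molecule becomes two. In electronic energy the reaction energy is 2.9 kcal/mol, with zero-point energy -1.5 kcal/mol: this step's correction comes to -4.4 kcal/mol. Splitting one molecule into two turns some vibrations into free motion; each vibration holds zero-point energy even at absolute zero, and the product side carries less of that energy. Leaving the class aside and counting all 8,144 computed steps in which one molecule becomes two, none larger than 24 non-hydrogen atoms, the middle one of the corrections is -3.8 kcal/mol; four in five stay between -5.0 kcal/mol and -2.4 kcal/mol; for a step whose class is not counted, that gives: electronic reaction energy less 3.8 kcal/mol, margin 1.4 kcal/mol. In this one class 31 steps are counted: median correction -4.5 kcal/mol, four fifths of them between -5.0 kcal/mol and -4.2 kcal/mol; this step lies inside that range. The reaction energy with zero-point energy of a further step of this class is estimated by its electronic reaction energy less 4.5 kcal/mol, the margin being 0.5 kcal/mol, that range's farthest reach from its median; the two margins come from how far the corrections scatter; the error of the level itself is in neither. For this step the count of molecules alone leads to -0.9 kcal/mol, the calculation to -1.5 kcal/mol: a gap of 0.6 kcal/mol, inside the count's margin of 1.4 kcal/mol. By the class's median, 2.9 kcal/mol less 4.5 kcal/mol, the estimate for this step is -1.6 kcal/mol: a gap of 0.1 kcal/mol to the computed -1.5 kcal/mol, inside the class's margin of 0.5 kcal/mol; on this step the class's rule is the closer of the two. This step's electronic reaction energy is better taken from ωB97M-V/def2-TZVP, which on the same geometries gives +0.8 kcal/mol.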